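`N[c:4]1[cH:3][cH:9][nH][c:7]1N`

One bond has to be made here, C7-C9, and nothing is broken outright. The starting material is `N[c:4]1[cH:3][cH:9][nH][c:7]1N`, a five-membered ring with one ring nitrogen that carries a hydrogen. C7 and C9 are the two ring carbons on either side of that nitrogen. C7 bears an amino group, and so does its neighbour C4. C3 and C9 each carry a hydrogen.

The product is `N[C:4]1=[CH:3][CH:9]2N[C:7]12N`. The new bond C7-C9 forms across the ring, so the ring nitrogen, C7 and C9 now make up a three-membered ring. The four carbons C7, C4, C3 and C9 make up a four-membered ring, and the two small rings share the new bond. The remaining carbon-carbon bonds are redrawn as well. C7-C4 drops to a single bond. C4-C3 rises to a double bond. C9-C3 drops to a single bond. Both amino groups stay where they were, one on C7 and one on C4.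

The drawings leave several things open. How high is the climb from the five-membered ring to the bicycle? Where on the way does the top lie? How long is C7-C9 at the points in between, and how much of a bond is it there?

Two conventions are needed for the walk along the path. For the bonding, by bond order is meant the Wiberg bond order in the IAO basis. For the energies, what follows is electronic energy at B3LYP-D3(BJ)/def2-SVP in the gas phase wherever nothing else is named, with each barrier counted from the minimum at the reactant end of the path.

The place to look throughout is the gap between C7 and C9, the two carbons flanking the ring nitrogen. Close to the reactant end of the stretch, 4% into the stretch of the path in which the bonds change, the electronic energy at B3LYP-D3(BJ)/def2-SVP in the gas phase stands at 91.9 kcal/mol above the minimum at the reactant end of the path; C7-C9 is 2.16 Å long (bond order 0.19).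

Next comes the question of the top. In the calculation, the transition state lies at 34% of the stretch of the path in which the bonds change. As for its character, judged by how far the bond changes have come, the transition state is central.

The same two carbons are worth a second look on the product side of the top. What is their distance there, and where does the energy stand? The computed path has a point for this: 74% into the stretch of the path in which the bonds change, the electronic energy at B3LYP-D3(BJ)/def2-SVP in the gas phase stands at 88.4 kcal/mol above the minimum at the reactant end of the path; C7-C9 is 1.71 Å long (bond order 0.76).

Does the ring closure pause anywhere along the way? According to the computed profile, the path runs in one stage.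

That leaves the height of the climb itself. The path's own top corresponds to a barrier of 94.9 kcal/mol in electronic energy above the minimum at the reactant end of the path at B3LYP-D3(BJ)/def2-SVP in the gas phase. Energies recomputed on the same geometries give a barrier of 93.1 kcal/mol in electronic energy above the minimum at the reactant end of the path at ωB97M-V/def2-TZVP//B3LYP-D3(BJ)/def2-SVP in the gas phase.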